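Read the groups on the reacting atoms straight off the drawing: `C[N-:8][N+:4]#[C:1]C(F)(F)F.C[C:9](c1ccoc1)=[O:6]>>C[N:8]1[N:4]=[C:1](C(F)(F)F)[O:6][C@@:9]1(C)c1ccoc1`.

As drawn, from left to right, this step is a 1,3-dipolar cycloaddition of a nitrile imine to a carbonyl group.

On the left stands the nitrile imine `C[N-:8][N+:4]#[C:1]C(F)(F)F`. One end of its three-atom chain, N8, carries a methyl group and the formal negative charge. The middle atom, N4, carries the formal positive charge and has no substituent of its own. The other end, C1, carries a trifluoromethyl group and is joined to N4 by a triple bond as drawn.

Its partner is the ketone `C[C:9](=[O:6])c1ccoc1`. O6 is the carbonyl oxygen, double-bonded to C9, and the carbonyl carbon C9 bears a methyl group and a furan ring. The furan is attached through a ring carbon that has one further ring carbon between it and the ring oxygen. The furan atoms, the fluorines and both methyl groups carry no labels, and none of their bonds changes as drawn.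

Two bonds form. C1-O6 joins the carbon end of the nitrile imine to the carbonyl oxygen, and N8-C9 joins its nitrogen end to the carbonyl carbon. C1-N4 drops to a double bond, and O6-C9 drops to a single bond. N8-N4 is drawn as a single bond on both sides of the arrow.

The product `C[N:8]1[N:4]=[C:1](C(F)(F)F)[O:6][C@@:9]1(C)c1ccoc1` has a new five-membered ring of N8, N4, C1, O6 and C9, and it has no formal charges. C9 is now a stereocentre as drawn, bearing O6, N8, its methyl group and the furan ring.

Counted from the separated molecules: electronic energies, gas phase, geometries from B3LYP-D3(BJ)/def2-SVP throughout.

At B3LYP/def2-SVP this step's barrier is 12.5 kcal/mol, at B3LYP-D3(BJ)/def2-SVP 4.9 kcal/mol: a move by -7.6 kcal/mol.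

The class's own record, 35 steps computed alike: a median move of -6.5 kcal/mol, eight of ten from -8.2 kcal/mol to -4.3 kcal/mol: this step lies inside that span.

In eight of ten or more of these steps the class's median, added to the barrier at B3LYP/def2-SVP, gave the barrier at B3LYP-D3(BJ)/def2-SVP to within 2.2 kcal/mol: on a next step of the class computed alike allow for that much.

This step's own sum, 6.0 kcal/mol, misses its barrier at B3LYP-D3(BJ)/def2-SVP by 1.1 kcal/mol: within the allowance; taken as it is, the barrier at B3LYP/def2-SVP misses that at B3LYP-D3(BJ)/def2-SVP by 7.6 kcal/mol; this step is itself among the 35 steps counted.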